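`COC(=O)c1cccc([C:5]#[N+:9][S-:6])c1.N#C[C:8]#[C:1]C#N>>COC(=O)c1cccc(-[c:5]2[n:9][s:6][c:1](C#N)[c:8]2C#N)c1`

`CC(=O)Oc1cccc([C:5]#[N+:9][S-:6])c1.N#C[C:8]#[C:1]C#N>>CC(=O)Oc1cccc(-[c:5]2[n:9][s:6][c:1](C#N)[c:8]2C#N)c1`

The pair shown is made of two reactions of a single class: each time, from left to right as drawn, a 1,3-dipolar cycloaddition of a nitrile sulfide to an alkyne.

The single change between the two structures is one group on the benzene ring: the methoxycarbonyl member carries a methoxycarbonyl group, joined to the ring through its carbonyl carbon, and the acetoxy member carries an acetoxy group, joined to the ring through its single-bonded oxygen. The left-hand side of each reaction holds two molecules. One is the aryl nitrile sulfide, in which the ring bears the chain C5, N9, S6, with a positive formal charge on N9 and a negative one on S6. The other is the alkyne, whose carbons C8 and C1 each bear a cyano group. The right-hand side of each reaction holds one molecule, with a new five-membered ring of three carbons, one nitrogen and one sulfur. That ring runs C5, N9, S6, C1, C8 and back to C5, and its atoms carry no formal charges. Two bonds are new on the right-hand side: C5-C8 forms between the nitrile sulfide carbon and one alkyne carbon, and S6-C1 forms between sulfur and the other alkyne carbon. C5-N9 and C8-C1, both drawn triple on the left-hand side, are ring bonds on the right-hand side. The changed group stands on no atom whose bonds change and next to none. On each side it sits further off, on the benzene ring, meta to the ring carbon that carries C5.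

The structures of reactants and products were optimised once, at B3LYP-D3(BJ)/def2-SVP, and both levels use them; a reaction energy is, for both members, the difference between the separate, relaxed molecules of the two sides, left-hand side subtracted from right-hand side; gas phase and electronic energy are common to the four reaction energies; which member has the lower, that is the more negative, reaction energy is said only for differences above 1.0 kcal/mol.

At M06-2X/def2-TZVP, -80.7 kcal/mol is computed as the reaction energy of the methoxycarbonyl member, -81.6 kcal/mol as that of the acetoxy member; with a difference of 0.9 kcal/mol no lower member is named.

At ωB97M-V/def2-TZVP the methoxycarbonyl member shows a reaction energy of -88.5 kcal/mol, the acetoxy member one of -89.6 kcal/mol, so that the acetoxy member lies 1.1 kcal/mol lower.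

Subtracting the methoxycarbonyl member's reaction energy from the acetoxy member's gives the energy of a formal exchange: the acetoxy member's reaction forwards, the methoxycarbonyl member's backwards.

As the level changes, the methoxycarbonyl member's reaction energy shifts by -7.8 kcal/mol, the acetoxy member's by -8.0 kcal/mol; that takes the difference from -0.9 kcal/mol to -1.1 kcal/mol: a change of 0.2 kcal/mol.

For 363 counted pairs from 281 reactions of the class, signs aside, the median is 7.0 kcal/mol for a reaction energy's shift and 0.2 kcal/mol for a difference's change, and 0.6 kcal/mol bounds the change in eight pairs out of ten; for the 195 pairs that can be ranked at M06-2X/def2-TZVP, the ranking at ωB97M-V/def2-TZVP is the same in 185, reversed in none and too close to call in 10; this pair is one of the pairs counted for the class.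

Given a further pair from this class, take the difference as it stands at M06-2X/def2-TZVP and use that value at ωB97M-V/def2-TZVP: eight pairs out of ten stay within 0.6 kcal/mol; of the 195 ranked pairs the ranking survives in 185; for a single reaction energy the median shift is 7.0 kcal/mol: at least twice a difference's 0.2 kcal/mol; agreement between the two settings is counted; the accuracy of either level is a separate matter.

Held against that rule, this pair's difference changes by 0.2 kcal/mol, within the rule's 0.6 kcal/mol; at M06-2X/def2-TZVP no lower member can be named, while at ωB97M-V/def2-TZVP the acetoxy member lies lower.

How often such an estimate holds was counted on some computed cases of the class; for further cases it may hold less often.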